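Look at the two ketenes as drawn: `O=[C:3]=[CH:9]Cl` carries a chlorine and `O=[C:3]=[CH:9]F` a fluorine, both on C9, and each meets the same aldehyde, `[O:1]=[CH:6]CCc1ccccc1`. The group on C9 is the one change. C9 is an atom that gains a bond: C9-C6 forms, and C3-O1 forms in the same step. C6 carries a hydrogen and the phenylethyl chain, and C3 carries the ketene oxygen. The products, `O=C1O[C@H](CCc2ccccc2)[C@H]1Cl` from the chloro member and `O=C1O[C@H](CCc2ccccc2)[C@H]1F` from the fluoro member, each hold a four-membered ring.

The forecaster pictured O1 attacking C3, with negative charge gathering on C9. The forecaster reasoned that both halogens would make C3 more open to that attack. It reasoned that the lone pairs of the small fluorine would repel the new charge. The forecaster thought that donation from fluorine into the ketene would dull C3. Chlorine should spread the charge on C9 better and should leave C3 more electrophilic. The forecaster concluded that the chloro member would have the lower barrier, and it guessed how wide the gap would be.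

What follows is electronic energy at ωB97M-V/def2-TZVP on geometries from B3LYP-D3(BJ)/def2-SVP in the gas phase wherever nothing else is named, with each barrier counted from the separated molecules. The blind forecast that the chloro member would have the lower barrier does not hold: the barrier in electronic energy above the separated molecules at ωB97M-V/def2-TZVP//B3LYP-D3(BJ)/def2-SVP in the gas phase for the chloro member, 15.8 kcal/mol, is higher than that for the fluoro member, 10.9 kcal/mol. As to the size of the gap, the blind forecast of 2.0 kcal/mol for the gap by which the chloro member would lie below the other, both barriers taken in electronic energy above the separated molecules at ωB97M-V/def2-TZVP//B3LYP-D3(BJ)/def2-SVP in the gas phase, came out 6.9 kcal/mol too large. Between the two halogens on C9, the barrier in electronic energy above the separated molecules at ωB97M-V/def2-TZVP//B3LYP-D3(BJ)/def2-SVP in the gas phase of the chloro member lies 4.9 kcal/mol above that of the fluoro member.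

Next come the two transition states. The charges are IAO charges and the bond orders are of Wiberg's kind, in the IAO basis, at B3LYP-D3(BJ)/def2-SVP. The halogen stands on C9. At that carbon, the charge on C9 at the transition state of the chloro member, -0.34 e, is more negative than that at the transition state of the fluoro member, -0.03 e. C3 sits next to C9 in the ketene, and there the charge on C3 at the transition state of the fluoro member, 0.40 e, is more negative than that at the transition state of the chloro member, 0.43 e. O1 is the aldehyde oxygen that bonds to C3, and at O1 the charge on O1 at the transition state of the fluoro member, -0.35 e, is more negative than that at the transition state of the chloro member, -0.32 e. That leaves C6, the aldehyde carbon. The two members are about the same in the charge on C6 and the synchronicity, all at the transition state.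

How far have C9-C6 and C3-O1 come? The mean share of their change in bond order that the two forming bonds have made at the transition state of the fluoro member, 32%, is smaller than that at the transition state of the chloro member, 39%. For the place of the saddle point on the path, the transition state is early in both members.

The step ends at the four-membered ring. The reaction energy in electronic energy between the separate, relaxed molecules of the two sides at ωB97M-V/def2-TZVP//B3LYP-D3(BJ)/def2-SVP in the gas phase for the chloro member, -39.4 kcal/mol, is higher than that for the fluoro member, -46.2 kcal/mol. Last, the barrier in electronic energy above the separated molecules at B3LYP-D3(BJ)/def2-SVP in the gas phase for the fluoro member, 6.5 kcal/mol, is lower than that for the chloro member, 10.4 kcal/mol.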